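`C[S:3]C1CC1.Fc1ccc([C:1](=[O:8])[O:9][OH:7])cc1`

On S3 of `C[S:3]C1CC1` sit a methyl group and a cyclopropyl ring. In `Fc1ccc([C:1](=[O:8])[O:9][OH:7])cc1`, O7 bears H7 and is bonded to O9. O9 sits on C1, which also holds the carbonyl oxygen O8 and a benzene ring with a fluorine para to C1. The step as drawn is `C[S:3]C1CC1.Fc1ccc([C:1](=[O:8])[O:9][OH:7])cc1>>C[S@:3](C1CC1)=[O:7].Fc1ccc([C:1]([OH:8])=[O:9])cc1`. As drawn, from left to right, this step is an oxidation of a sulfide or thiophene at sulfur by a peracid. S3-O7 and H7-O8 form, O7-H7 and O7-O9 break, C1-O8 drops to a single bond, and O9-C1 gains double-bond character.

The forecaster expected the sulfur lone pair to attack O7 and push into the antibonding orbital of O7-O9. The sulfide should be a reasonably reactive partner, and the para fluorine should lower the barrier a little. O7-O9 would have to stretch for sulfur to bind to O7, so the forecaster reasoned that this bond would change before O7-H7. H7 should stay on O7 until carboxylate character develops on O8, and it should hop only after the saddle. With S3-O7 partly formed and O7-O9 only moderately lengthened, the transition state should lie early. The forecaster pictured a proton hop past the saddle that would give the path two stages.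

Before any energy is named, one convention: barriers are counted from the complex of the two partners; unless something else is named they are given in electronic energy, in the gas phase, at B3LYP-D3(BJ)/def2-SVP. For the bonds, by bond order is meant the Wiberg bond order in the IAO basis, by charge the IAO charge.

How long are S3-O7 and O7-O9 on the climb? 2% into the stretch of the path in which the bonds change, the electronic energy at B3LYP-D3(BJ)/def2-SVP in the gas phase stands at 6.9 kcal/mol above the complex of the two partners; S3-O7 is 2.52 Å long (bond order 0.11), H7-O8 is 1.79 Å long (0.09), O7-H7 is 0.99 Å long (0.75), O7-O9 is 1.50 Å long (0.87).

Where does the transition state lie? The transition state lies at 31% of the stretch of the path in which the bonds change. The blind forecast that the transition state would be early holds: judged by how far the bond changes have come, the transition state is early. At the transition state, O7-O9 is further along than O7-H7, and at the transition state, S3-O7 is further along than H7-O8.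

How high is the saddle point? The calculation arrives at a barrier in electronic energy above the complex of the two partners at B3LYP-D3(BJ)/def2-SVP in the gas phase that comes to 10.8 kcal/mol. Beside it stands a barrier in electronic energy above the complex of the two partners at ωB97M-V/def2-TZVP//B3LYP-D3(BJ)/def2-SVP in the gas phase that comes to 18.3 kcal/mol. On the height of the barrier, the blind forecast of 14.0 kcal/mol for the barrier in electronic energy above the complex of the two partners at B3LYP-D3(BJ)/def2-SVP in the gas phase lies 3.2 kcal/mol over the calculated value.

Do the bonds change together or one after the other? The blind forecast that O7-O9 would change before O7-H7 along the path holds: along the path O7-H7 lags behind O7-O9. O7-O9 reaches half of its change at 37% of the stretch of the path in which the bonds change, and S3-O7 reaches half of its change at 47% of that stretch. O7-H7 reaches half of its change at 91% of that stretch, and H7-O8 reaches half of its change at 90% of that stretch.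

What of the proton H7, passing between O7 and O8? Along the path H7-O8 and O7-H7 change together.

And how does S3-O7 stand beside O7-H7? Along the path O7-H7 lags behind S3-O7. For the shape of the path, the blind forecast that the path would run in two stages does not hold: the path runs in one stage.

Where do O7-H7 and H7-O8 stand on the descent from the saddle? 76% into the stretch of the path in which the bonds change, the electronic energy at B3LYP-D3(BJ)/def2-SVP in the gas phase stands at 1.7 kcal/mol below the complex of the two partners; S3-O7 is 1.75 Å long (bond order 0.89), H7-O8 is 1.58 Å long (0.23), O7-H7 is 1.07 Å long (0.62), O7-O9 is 2.20 Å long (0.10).

At 76% of that stretch the path is not yet at its end: the energy there lies 42.9 kcal/mol above the minimum at the product end of the path. The calculation gives a reaction energy in electronic energy between the minima at the two ends of the path at B3LYP-D3(BJ)/def2-SVP in the gas phase that comes to -44.6 kcal/mol. Oxidised sulfur needs a larger basis than def2-SVP. On the same geometries the more reliable ωB97M-V/def2-TZVP gives this step a reaction energy of -54.7 kcal/mol.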